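`O=c1o[cH:9][cH:6][cH:5][c:7]1F.[CH:4]#[CH:1]>>O=C1O[C@H:9]2[CH:6]=[CH:5][C@:7]1(F)[CH:4]=[CH:1]2`

`O=c1o[cH:9][cH:6][cH:5][c:7]1F.C[Si](C)(C)[C:1]#[CH:4]>>C[Si](C)(C)[C:1]1=[CH:4][C@:7]2(F)C(=O)O[C@H:9]1[CH:6]=[CH:5]2`

The pair shown is made of two reactions of a single class: from left to right as drawn, a Diels-Alder reaction of a 2-pyrone with an alkyne each time.

Both the hydrogen member and the trimethylsilyl member have the same pyrone on the left-hand side, a six-membered ring of five carbons and one oxygen that carries fluorine on C7 and a carbonyl group on the ring carbon between C7 and the ring oxygen; C9 is the ring carbon bonded to that oxygen. The second molecule on each left-hand side is an alkyne, with its triple bond between C4 and C1. Each right-hand side is a single bicyclic molecule. Two bonds form in both reactions, C7-C4 and C9-C1, and they close a new six-membered ring of C7, C4, C1, C9, C6 and C5, bridged between C7 and C9 by the carbonyl carbon and the oxygen. None breaks. C4-C1 is a double bond on the right-hand side, C5-C6 is a double bond there, and C7-C5 and C6-C9 are single bonds. The one changed group stands on C1: the hydrogen member has a hydrogen there, the trimethylsilyl member a trimethylsilyl group, on both sides of the reaction. C1 is an atom of the new bond C9-C1, so the group sits directly on an atom whose bonds change.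

Right-hand side less left-hand side, taken between the separate, relaxed molecules of the two sides: that is either member's reaction energy; the same structures, those optimised at B3LYP-D3(BJ)/def2-SVP, are used at both levels; gas phase and electronic energy are common to the four reaction energies; reaction energies are ranked with their signs, the more negative being the lower, and not ranked at 1.0 kcal/mol or less apart. At M06-2X/def2-TZVP the reaction energy of the hydrogen member is -36.8 kcal/mol and that of the trimethylsilyl member -29.9 kcal/mol; the difference comes to 6.9 kcal/mol, and the lower value belongs to the hydrogen member. Taken at ωB97M-V/def2-TZVP, the reaction energy is -40.9 kcal/mol in the hydrogen member's case and -34.5 kcal/mol in the trimethylsilyl member's; the difference comes to 6.4 kcal/mol, and the lower value belongs to the hydrogen member. The trimethylsilyl member's reaction energy less the hydrogen member's equals the energy of an exchange on paper, in which the trimethylsilyl member's reaction runs forwards and the hydrogen member's backwards. On going from M06-2X/def2-TZVP to ωB97M-V/def2-TZVP the reaction energy of the hydrogen member shifts by -4.1 kcal/mol, the one of the trimethylsilyl member by -4.6 kcal/mol; with its sign, the difference is +6.9 kcal/mol before and +6.4 kcal/mol after the change, 0.5 kcal/mol apart. Within the class (533 counted pairs from 315 reactions), this change of level shifts a reaction energy by 4.8 kcal/mol and the difference within a pair by 0.5 kcal/mol, median sizes; in eight pairs out of ten the difference changes by at most 0.8 kcal/mol; a lower member is named at M06-2X/def2-TZVP in 421 pairs; at ωB97M-V/def2-TZVP that member stays lower in 389, gives way in none, and the call is too close in 32; this pair is part of that count. Given a further pair from this class, take the difference as it stands at M06-2X/def2-TZVP and use that value at ωB97M-V/def2-TZVP: eight pairs out of ten stay within 0.8 kcal/mol; the ranking is kept in 389 of 421 ranked pairs; for a single reaction energy the median shift is 4.8 kcal/mol, two times the difference's 0.5 kcal/mol or more; the counts compare one setting with the other and give no verdict on either level. This pair: a change of 0.5 kcal/mol in the difference, within the 0.8 kcal/mol that covers eight pairs in ten; at M06-2X/def2-TZVP as at ωB97M-V/def2-TZVP, the lower reaction energy belongs to the hydrogen member.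

How often such an estimate holds was counted on some computed cases of the class; for further cases it may hold less often.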